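The question is which bonds change in the step `N#Cc1ccc(-c2cc[c:9]([N+:5]#[C-:2])cc2)cc1>>N#Cc1ccc(-c2cc[c:9]([C:2]#[N:5])cc2)cc1` and how high the barrier of this step stands.

C9-C2 has to form and C9-N5 has to break: one bond made and one bond lost. C9 is a carbon of a benzene ring, N5 is the nitrogen of the isocyano group on that carbon, and C2 is the terminal carbon of that group. The reactant `[C-:2]#[N+:5][c:9]1ccc(-c2ccc(C#N)cc2)cc1` is a biphenyl: two benzene rings joined by a single carbon-carbon bond. One ring carries a cyano group opposite the ring link, and the other ring carries the isocyano group at C9, also opposite the ring link. As drawn, N5 bears a formal positive charge, C2 bears a formal negative charge, and a triple bond joins the two atoms. In the product `N#Cc1ccc(-c2cc[c:9]([C:2]#[N:5])cc2)cc1` the group is attached through C2, the triple bond between the two atoms is still drawn, and neither atom bears a formal charge. The group has changed the atom by which it is held to the ring: its carbon end replaces its nitrogen end at C9. Reactant and product are isomers, and the product carries a cyano group on each ring, so its two halves are alike as drawn. The reaction is drawn as one step.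

No structure was relaxed in a solvent: each number there rests on single points at the gas-phase geometries and is set against the gas phase; energies are electronic, at B3LYP-D3(BJ)/def2-SVP, the barrier counted from the minimum at the reactant end of the path; 0.5 kcal/mol or less counts as about the same. For this step the calculation finds a barrier of 42.1 kcal/mol in the gas phase. On the drawn structures, C9 stands bonded to N5 on the left of the arrow and to C2 on the right. Acetonitrile raises the barrier by 0.3 kcal/mol in the conductor-like model and lowers it by 0.5 kcal/mol in SMD: both count as about the same as in the gas phase. The second ring and its cyano group are drawn unchanged on both sides. Toluene raises the barrier by 0.1 kcal/mol in the conductor-like model and lowers it by 0.3 kcal/mol in SMD: both count as about the same as in the gas phase. Acetonitrile and toluene leave the barrier about where the other does, 0.2 kcal/mol apart, both in the conductor-like model. Charges are IAO charges. The labelled atoms are C9, the ring carbon that bears the group, N5, the nitrogen of the isocyano group, and C2, its terminal carbon; at these atoms C9-C2 forms and C9-N5 breaks. At the transition state the labelled atoms bear about as much charge, signs aside, as at the reactant end of the path. Of every 100 steps computed alike whose labelled atoms bear about as much charge, signs aside, at the transition state, acetonitrile in the conductor-like model lowers the barrier in 51, leaves it about the same in 33 and raises it in 16: this step is one of the 33 with about the same barrier; in SMD acetonitrile leaves this step's barrier about the same.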